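`CO[C:4]1=[CH:2][CH:1]=[CH:6]CC1.CN(C)C(=O)[C:7]#[CH:8]`

A: If I keep one saddle point and change the level of theory, what happens to the barrier of this step?

B: Two bonds have to be made, C4-C8 and C6-C7, and you can read them off the reaction as drawn: `CO[C:4]1=[CH:2][CH:1]=[CH:6]CC1.CN(C)C(=O)[C:7]#[CH:8]>>CO[C@:4]12CC[C@H:6]([CH:1]=[CH:2]1)[C:7](C(=O)N(C)C)=[CH:8]2`. C4 carries the methoxy group and is one end of the diene unit in the ring; C6 is the other end. C7 carries the dimethylamide group, and C8 is the alkyne carbon that bears a hydrogen. Comparing the two sides of the drawing, C4-C2 drops to a single bond, and so does C1-C6, while C2-C1 rises to a double bond. C8-C7 goes from a triple bond to a double bond. In the product, C4 and C6 are linked by three bridges of two carbons each. At the saddle point, the reacting atoms form a ring of six atoms.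

As drawn, from left to right, this step is a Diels-Alder reaction with an alkyne as the dienophile. Turning an acyl group about its bond to the alkyne carbon can give more than one saddle point, and only one of them is given here, so its barrier is not shown to be the lowest; a check of eight reactions of amide, aldehyde, trifluoromethyl ketone and diester alkynes (b3lyp-d3bj with def2-svp, up to five starts each) found two to four, the two lowest about the same in height on six, close on two.

Now to your question. The saddle point and the minima on both sides were optimised at B3LYP-D3(BJ)/def2-SVP in gas phase. That is the geometry's own level, and every other level here is a single point on those geometries, with no atom moved. Two things are open. Which way does the barrier shift at each of the other levels, and by how much? And what height does it have at each one?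

One convention before any energy: unless the sentence names something else, read every energy as electronic energy at B3LYP-D3(BJ)/def2-SVP in the gas phase and every barrier as measured from the separated molecules.

Take the shifts one at a time. Going from B3LYP-D3(BJ)/def2-SVP to B3LYP/6-31G(d)//B3LYP-D3(BJ)/def2-SVP, in electronic energy in the gas phase, raises the barrier, counted from the separated molecules, by 10.6 kcal/mol. Next, going from B3LYP-D3(BJ)/def2-SVP to B3LYP/def2-SVP//B3LYP-D3(BJ)/def2-SVP, in electronic energy in the gas phase, raises the barrier, counted from the separated molecules, by 11.3 kcal/mol. For the third level, going from B3LYP-D3(BJ)/def2-SVP to B3LYP-D3(BJ)/def2-TZVP//B3LYP-D3(BJ)/def2-SVP, in electronic energy in the gas phase, raises the barrier, counted from the separated molecules, by 3.9 kcal/mol. And for the fourth, going from B3LYP-D3(BJ)/def2-SVP to ωB97X-D/6-311+G(d,p)//B3LYP-D3(BJ)/def2-SVP, in electronic energy in the gas phase, raises the barrier, counted from the separated molecules, by 7.3 kcal/mol.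

Now for the heights themselves, starting from the geometry's own level and keeping the same order. Level after level on the same structures (the saddle point and the minima on both sides, from B3LYP-D3(BJ)/def2-SVP), the barrier in electronic energy above the separated molecules in the gas phase reads 12.3 kcal/mol at B3LYP-D3(BJ)/def2-SVP, 22.9 kcal/mol at B3LYP/6-31G(d), 23.6 kcal/mol at B3LYP/def2-SVP, 16.2 kcal/mol at B3LYP-D3(BJ)/def2-TZVP and 19.6 kcal/mol at ωB97X-D/6-311+G(d,p).

The energy between the two sides of the reaction has a value at each of these levels as well. The geometry's own level carries a reaction energy of -47.0 kcal/mol at B3LYP-D3(BJ)/def2-SVP in the gas phase, in electronic energy, between the separate, relaxed molecules of the two sides. The next two in the order carry a reaction energy of -37.5 kcal/mol at B3LYP/6-31G(d)//B3LYP-D3(BJ)/def2-SVP in the gas phase, in electronic energy, between the separate, relaxed molecules of the two sides and a reaction energy of -36.6 kcal/mol at B3LYP/def2-SVP//B3LYP-D3(BJ)/def2-SVP in the gas phase, in electronic energy, between the separate, relaxed molecules of the two sides. The remaining two carry a reaction energy of -39.7 kcal/mol at B3LYP-D3(BJ)/def2-TZVP//B3LYP-D3(BJ)/def2-SVP in the gas phase, in electronic energy, between the separate, relaxed molecules of the two sides and a reaction energy of -47.4 kcal/mol at ωB97X-D/6-311+G(d,p)//B3LYP-D3(BJ)/def2-SVP in the gas phase, in electronic energy, between the separate, relaxed molecules of the two sides.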